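`COc1ccc([N:3]=[N+:7]=[N-:4])cc1.C/[CH:9]=[CH:1]/C=O`

Let us start at the board with the bonds. N3-C1 forms and N4-C9 forms, between the azide `COc1ccc([N:3]=[N+:7]=[N-:4])cc1` and the enal `C/[CH:9]=[CH:1]/C=O`. The drawn product `COc1ccc([N:3]2[N:7]=[N:4][C@@H:9](C)[C@@H:1]2C=O)cc1` then holds a ring of five atoms, with the methyl group on C9 and the aldehyde group on C1. C1-C9 drops to a single bond, and so does N3-N7. At the saddle point the reacting atoms form a ring of five atoms, and the aldehyde's carbonyl group is s-trans to the reacting C1-C9 double bond.

What do we mean when we say "the barrier" of this step? Which kind of energy, and counted from where? We fix a convention at this point: energies are given in electronic energy at ωB97M-V/def2-TZVP//B3LYP-D3(BJ)/def2-SVP in the gas phase, unless something else is named, and a barrier is counted from the separated molecules.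

With that settled, the calculation gives a barrier in electronic energy above the separated molecules at ωB97M-V/def2-TZVP//B3LYP-D3(BJ)/def2-SVP in the gas phase that comes to 19.1 kcal/mol. Now we walk through the kinds of energy, one at a time. With the vibrations in their ground state included we write a barrier in electronic energy with zero-point energy above the separated molecules at ωB97M-V/def2-TZVP//B3LYP-D3(BJ)/def2-SVP in the gas phase that comes to 20.2 kcal/mol. Next on the board comes a barrier in enthalpy above the separated molecules at ωB97M-V/def2-TZVP//B3LYP-D3(BJ)/def2-SVP in the gas phase that comes to 19.6 kcal/mol. How does the free energy look? Here we find a barrier in free energy (harmonic, 1 atm) above the separated molecules at ωB97M-V/def2-TZVP//B3LYP-D3(BJ)/def2-SVP in the gas phase that comes to 32.9 kcal/mol. On the geometry level itself, going from electronic energy to free energy (harmonic, 1 atm) at B3LYP-D3(BJ)/def2-SVP in the gas phase raises the barrier, counted from the separated molecules, by 13.8 kcal/mol. If we treat the soft vibrations differently, the same saddle point shows a barrier in free energy (low modes after Grimme, 1 atm) above the separated molecules at ωB97M-V/def2-TZVP//B3LYP-D3(BJ)/def2-SVP in the gas phase that comes to 33.9 kcal/mol.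

Then the standard state. The standard state of a free energy for dissolved species is a fixed reference concentration of one mole per litre for every species, in place of a reference pressure. Converted to it, the harmonic value is a barrier in free energy (harmonic, 1 M) above the separated molecules at ωB97M-V/def2-TZVP//B3LYP-D3(BJ)/def2-SVP in the gas phase that comes to 31.0 kcal/mol.

Now the other question: from where do we count? Is there a second starting point for azide and enal once they have met? For that second starting point we have a barrier in electronic energy above the complex of the two partners at ωB97M-V/def2-TZVP//B3LYP-D3(BJ)/def2-SVP in the gas phase that comes to 24.4 kcal/mol. In free energy the same zero yields a barrier in free energy (harmonic, 1 M) above the complex of the two partners at ωB97M-V/def2-TZVP//B3LYP-D3(BJ)/def2-SVP in the gas phase that comes to 27.4 kcal/mol. How far apart do the two zeros lie on the geometry level? There, counted from the complex of the two partners the barrier in electronic energy at B3LYP-D3(BJ)/def2-SVP in the gas phase is 7.0 kcal/mol higher than counted from the separated molecules. One caution: in a basis of this size each partner borrows the other's basis functions once the two are close, which lowers the complex and the transition state by a few kcal/mol against the separated molecules (basis-set superposition).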